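Which bonds have to be made and broken in `C[C:5](=O)[O:8]O.N[CH:1]=[O:9]>>C[C:5](=O)[O:9][CH:1](N)[O:8]O`, and what do I allow for on the barrier of a step like this one?

The bonds that change in this step: two carbon-oxygen bonds form, a carbon-oxygen bond breaks and a carbon-oxygen double bond becomes a single bond; the members of its class, steps that start from two molecules, drawn from a public data set and recomputed here, share this pattern. The sorting looks at the changing bonds and at which of them share an atom, at nothing beyond in the molecules; the members hold up to 10 non-hydrogen atoms.

By their labels, O8-C1 and C5-O9 form, C5-O8 breaks, and C1-O9 drops to a single bond. Let us look at what sits on those atoms. The left-hand molecule is peracetic acid. Its carbonyl carbon C5 bears a methyl group and a doubly bonded oxygen, and its third neighbour is O8. O8 is a peroxide oxygen, and the other oxygen of that link carries the acid's hydrogen. The right-hand molecule is formamide. Its carbon C1 bears one hydrogen and an amino group, and O9 is its carbonyl oxygen, doubly bonded to C1. The reacting atoms are these four: at the saddle point C1, O8, C5 and O9 form a ring of four atoms. What is new in the product is a carbon C1 with four single bonds, to its hydrogen, its amino nitrogen, O8 and O9. O9 now bears the acetyl group through C5, and O8 is the inner oxygen of a hydroperoxy group on C1.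

Electronic energies in the gas phase, barriers from the separated molecules; both levels on geometries from B3LYP-D3(BJ)/def2-SVP. This step's barrier reads 38.2 kcal/mol at B3LYP/def2-SVP and 34.0 kcal/mol at B3LYP-D3(BJ)/def2-SVP, a move by -4.2 kcal/mol. Its class, 102 steps computed alike, has a median of -4.5 kcal/mol for that change, with eight of ten from -6.0 kcal/mol to -3.7 kcal/mol: this step lies inside that span. The barrier at B3LYP/def2-SVP with the class's median added came within 1.5 kcal/mol of the barrier at B3LYP-D3(BJ)/def2-SVP in eight of ten or more of these steps: allow for as much on a next step of the class. For this step the sum of 38.2 kcal/mol and the median is 33.7 kcal/mol; the barrier at B3LYP-D3(BJ)/def2-SVP is 34.0 kcal/mol, 0.3 kcal/mol away, within the allowance; without the median the distance is 4.2 kcal/mol. This step is itself among the 102 steps counted.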